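How far along its path does the saddle point of this step lie, and where does that put it among steps of its own kind?

Start at the reactant end of the path, with every bond still as drawn, and take the reaction with its labelled atoms: `C[C:6](=[O:2])[C@H:7](c1ccoc1)[SiH:3](C)C>>C/[C:6]([O:2][SiH:3](C)C)=[CH:7]/c1ccoc1`. As drawn, from left to right, this step is a 1,3-shift of a silyl group from carbon to oxygen.

Go through the left-hand molecule atom by atom. C6 is the carbon of a ketone: it carries a methyl group, a double bond to O2 and a single bond to C7. C7 is a stereocentre as drawn, and its four neighbours are C6, one hydrogen, a furan ring and Si3. The furan ring has five ring atoms, four carbons and one oxygen. The ring carbon attached to C7 has no bond to the ring oxygen. Si3 carries two methyl groups and one hydrogen, and its fourth bond goes to C7. Now read the atoms C7, C6 and O2 as a chain of three, with Si3 bonded to one end of it.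

Turn to the right-hand molecule, a silyl enol ether. Si3 is bonded to the other end of that chain, O2. Silicon has four neighbours on both sides of the arrow: the two methyl groups, its hydrogen, and C7 on the left or O2 on the right. O2 has one neighbour on the left, C6, and two on the right, C6 and Si3. C7 has lost its silicon neighbour and keeps three: C6, its hydrogen and the furan ring. C6 still carries its methyl group.

So four bonds change, and they can be named one at a time. Si3-O2 forms. Si3-C7 breaks. C7-C6 rises to a double bond. C6-O2 drops to a single bond. One bond forms, one breaks, and two change their order. The furan ring, the three groups that stay on silicon and the methyl group on C6 take part in none of these changes as drawn.

How far a bond has come means the share that it has made of its change in Wiberg bond order between the path's two ends; energies are electronic, at B3LYP-D3(BJ)/def2-SVP, in the gas phase, counted from the minimum at the reactant end of the path. 33.7 kcal/mol is the barrier, -12.2 kcal/mol the reaction energy. The saddle point has Si3-O2 at 2.00 Å (bond order 0.39) and Si3-C7 at 2.32 Å (bond order 0.35). 53%: so far, on the mean, the two forming and breaking bonds have come at the saddle point; over 143 steps of the class, computed alike, the median is 54%, and the middle eight tenths run from 52% to 55%: this step lies at the lower edge of that span, within a point of its end. Halved at the median of their reaction energies, -8.2 kcal/mol, these steps show a median of 53% at the saddle points of the more downhill half and of 54% in the other half: within a point of each other: in this class the two halves do not part; this step is of the more downhill half. Beside two other classes computed alike, from the most downhill on, each with its median reaction energy and the median of how far the bonds have come at its saddle points: a reduction of a carbonyl group by a borane (hydride from boron to carbon), 144 steps: -41.0 kcal/mol, 31%; an uncatalysed four-centre hydrosilylation of carbon dioxide, 43 steps: -12.1 kcal/mol, 49%; this step's class, 143 steps: -8.2 kcal/mol, 54%. A next step of this step's class has 2 points to allow for around the class's median: eight of ten or more of its steps keep within that.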